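Start with me at the reactant end of the path, where every bond stands as drawn in this reaction: `O=[c:9]1[o:6][n:2][c:4]([CH2:5]CC(F)F)[o:3]1>>O=[C:9]=[O:6].FC(F)C[CH2:5][N:2]=[C:4]=[O:3]`. The step drawn here, read from left to right, is a loss of carbon dioxide from a dioxazolone to an isocyanate (the Lossen type).

Read the left side atom by atom, as you would at the board. The reactant, `O=[c:9]1[o:6][n:2][c:4]([CH2:5]CC(F)F)[o:3]1`, is a five-membered ring. Begin at C9, the ring carbon that carries an oxygen outside the ring. C9 is bonded to O6 and to O3. From O6 you go on to N2, from N2 to C4, and from C4 through O3 back to C9. The ring therefore holds one nitrogen, two oxygens and two carbons. C4 carries the side chain. The chain starts at C5, a methylene carbon, and ends, three carbons out, in a carbon bearing two fluorines.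

Now the right side. There are two molecules, `O=[C:9]=[O:6]` and `[O:3]=[C:4]=[N:2][CH2:5]CC(F)F`. What has to happen to get from one side to the other? Compare the neighbours of each atom. In the small molecule, C9 keeps O6 and its outer oxygen, and that is all it keeps. In the molecule with the chain, C5 stands on N2, N2 on C4, and C4 on O3. C5-N2 is a new bond. C5-C4 breaks, N2-O6 breaks and C9-O3 breaks. That makes one bond formed and three broken. C4-O3 rises to a double bond. O6-C9 rises to a double bond. The side chain has changed its point of attachment from C4 to N2, and the ring is gone.

What do you want to know about these changes? Three things. How high is the climb? Where on the path does the transition state lie? And do the bonds change together or one after the other?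

Two conventions come in here, and we need both for the walk. The bond orders are of Wiberg's kind, in the IAO basis. Barriers are counted from the minimum at the reactant end of the path; unless something else is named they are given in electronic energy, in the gas phase, at B3LYP-D3(BJ)/def2-SVP.

Where, then, does the transition state lie? The transition state lies at 40% of the stretch of the path in which the bonds change, and judged by how far the bond changes have come, the transition state is central.

Stop there and look at the molecule. Keep one eye on the two ring bonds that end at oxygen, O6 to N2 and O3 to C9, and the other on C5, with its old neighbour C4 and its new neighbour N2. 40% into the stretch of the path in which the bonds change, the electronic energy at B3LYP-D3(BJ)/def2-SVP in the gas phase stands at 38.5 kcal/mol above the minimum at the reactant end of the path; C5-N2 is 2.20 Å long (bond order 0.14), C5-C4 is 1.56 Å long (0.82), N2-O6 is 1.92 Å long (0.35), C9-O3 is 2.24 Å long (0.15).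

How high is that? The climb comes out as a 38.5 kcal/mol barrier in electronic energy above the minimum at the reactant end of the path at B3LYP-D3(BJ)/def2-SVP in the gas phase. Beside it stands a 41.8 kcal/mol barrier in electronic energy above the minimum at the reactant end of the path at ωB97M-V/def2-TZVP//B3LYP-D3(BJ)/def2-SVP in the gas phase.

Now the sequence, which you can take up pair by pair. Do the bonds change together or one after the other? Take C9-O3 and C5-N2 as your opening pair, then N2-O6 and C5-C4. Along the path C9-O3 changes before C5-N2, and along the path N2-O6 changes before C5-C4.

Next, go on past the transition state and stay with C5. Look for its bond to N2 and for what remains of its bond to C4, and check the two ring bonds to oxygen as well. Has C5 changed partner by then? 98% into the stretch of the path in which the bonds change, the electronic energy at B3LYP-D3(BJ)/def2-SVP in the gas phase stands at 12.8 kcal/mol below the minimum at the reactant end of the path; C5-N2 is 1.54 Å long (bond order 0.86), C5-C4 is 2.04 Å long (0.09), N2-O6 is 2.75 Å long (0.00), C9-O3 is 2.59 Å long (0.01). At 98% of that stretch the path is not yet at its end: the energy there lies 31.3 kcal/mol above the minimum at the product end of the path. The calculation gives a reaction energy in electronic energy between the minima at the two ends of the path at B3LYP-D3(BJ)/def2-SVP in the gas phase that comes to -44.1 kcal/mol.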